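`FC(F)(F)c1ccc([N:3]=[N+:2]=[N-:1])cc1.C[C:9]#[C:5]Br>>C[c:9]1[n:3](-c2ccc(C(F)(F)F)cc2)[n:2][n:1][c:5]1Br`

`CC(C)(C)[N:3]=[N+:2]=[N-:1].C[C:9]#[C:5]Br>>CC(C)(C)[n:3]1[n:2][n:1][c:5](Br)[c:9]1C`

As drawn, from left to right, either reaction is a 1,3-dipolar cycloaddition of an azide to an alkyne.

The single change between the two structures is the group on N3: a phenyl ring with a para trifluoromethyl group in the 4-(trifluoromethyl)phenyl member, a tert-butyl group in the tert-butyl member. Each azide is a chain of three nitrogens, N3, N2 and N1, drawn with a formal plus charge on N2 and a formal minus charge on N1. The partner is the same alkyne in both reactions: C9 carries a methyl group, C5 carries a bromine, and a triple bond joins C9 and C5. Two bonds form, N3-C9 and N1-C5, and no bond breaks as drawn. The triple bond C9-C5 ends up as a bond of the new ring. The varied group sits directly on N3, an atom that gains a bond. In the 4-(trifluoromethyl)phenyl member a ring carbon is bonded to N3, and the trifluoromethyl group stands on the opposite ring carbon, further off from the reacting atoms. In the tert-butyl member N3 is bonded to a carbon that carries three methyl groups. Each product is a triazole, a ring of five atoms: N3, N2, N1, C5 and C9. In that ring C5 bears the bromine, C9 bears the methyl group, and N3 keeps the varied group.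

The geometries come from the gas phase for both media; a barrier means, for both members, the height above the separated molecules; no lower barrier is named where the two lie within 1.0 kcal/mol; every barrier below is an electronic energy at B3LYP-D3(BJ)/def2-SVP.

The barriers in the gas phase are 16.2 kcal/mol for the 4-(trifluoromethyl)phenyl member and 17.6 kcal/mol for the tert-butyl member; between the two lies a gap of 1.4 kcal/mol, the 4-(trifluoromethyl)phenyl member being the lower.

In a conductor-like polarizable continuum model of acetonitrile one finds a barrier of 17.3 kcal/mol for the 4-(trifluoromethyl)phenyl member and of 18.4 kcal/mol for the tert-butyl member; between the two lies a gap of 1.1 kcal/mol, the 4-(trifluoromethyl)phenyl member being the lower.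

Going from the gas phase to the conductor-like model of acetonitrile, the barrier of the 4-(trifluoromethyl)phenyl member moves by +1.1 kcal/mol, that of the tert-butyl member by +0.8 kcal/mol; taken as the tert-butyl member's barrier less the 4-(trifluoromethyl)phenyl member's, the gap is +1.4 kcal/mol in the gas phase and +1.1 kcal/mol in the conductor-like model of acetonitrile, a move of 0.3 kcal/mol.

Over 420 counted pairs, made of 327 reactions of this class, a gap moves by 0.3 kcal/mol in the median where a barrier moves by 2.0 kcal/mol (sizes alone), and by 0.8 kcal/mol or less in eight pairs of ten; among the 226 pairs with a called gap in the gas phase the order is the same in the conductor-like model of acetonitrile for 185, the other way round for none and too close to call for 41; this pair is one of those counted.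

As for a further pair of this class, carry the gap over from the gas phase to the conductor-like model of acetonitrile unchanged and allow 0.8 kcal/mol, which covers eight cases of ten; against a gap's 0.3 kcal/mol, a barrier's own median move is 2.0 kcal/mol: twice as much or more; these numbers are on the change of medium alone, not on how true the continuum model is.

The gap of this pair moves by 0.3 kcal/mol, which lies within the 0.8 kcal/mol that covers eight cases of ten; the pair's order holds: the 4-(trifluoromethyl)phenyl member has the lower barrier in the gas phase and in the conductor-like model of acetonitrile.

How often such an estimate holds was counted on some computed cases of the class; for further cases it may hold less often.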